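`Clc1ccc(-c2cccc[c:9]2[N+:3]#[C-:2])cc1`

C9-C2 has to form and C9-N3 has to break in the reaction `Clc1ccc(-c2cccc[c:9]2[N+:3]#[C-:2])cc1>>Clc1ccc(-c2cccc[c:9]2[C:2]#[N:3])cc1`. As drawn, from left to right, this step is a rearrangement of an isocyanide to a nitrile. The reactant consists of two benzene rings joined by a single carbon-carbon bond. One ring carries a chlorine atom para to that link. The other ring carries the isocyano group on C9, and this group stands ortho to the link between the rings. C9 is a ring carbon with three neighbours as drawn: its two ring partners and N3. It bears no hydrogen. One of its ring partners is the carbon that holds the chlorophenyl ring, and the other is a ring carbon bearing hydrogen. N3 carries a formal positive charge and is bonded to C9 and, by a triple bond, to C2. C2 carries a formal negative charge and is the terminal atom of the group, with N3 as its one neighbour. The molecule is neutral overall, with its two formal charges on adjacent atoms. The chlorine stands on the other ring, and no reacting atom belongs to that ring. Three labelled atoms take part: C9, N3 and C2. C9-N3 breaks and C9-C2 forms in the same step, and the triple bond between N3 and C2 is drawn on both sides. The chlorophenyl ring and the link between the rings stand unchanged as drawn. In the product, C9 bears the cyano group through the new bond to C2, N3 is the terminal atom, bonded to C2 alone, and both atoms are free of formal charge. Barriers from the reactant at its lowest located minimum, in electronic energy, in the gas phase, on geometries optimised at B3LYP-D3(BJ)/def2-SVP. At B3LYP/def2-SVP this step's barrier is 41.7 kcal/mol, at B3LYP-D3(BJ)/def2-SVP 42.1 kcal/mol: a move by +0.4 kcal/mol. In its class, 192 steps computed alike, the same change comes to +0.2 kcal/mol in the median and to between -0.1 kcal/mol and +0.4 kcal/mol in eight of ten: this step lies at the upper edge of that span. Between B3LYP/def2-SVP and B3LYP-D3(BJ)/def2-SVP the class's median move is small, +0.2 kcal/mol: on a next step of this class computed alike it is the allowance that counts: 0.3 kcal/mol around the barrier at B3LYP/def2-SVP with the median added, as in eight of ten or more of these steps. Held against this step: the sum, 41.9 kcal/mol, lies 0.2 kcal/mol from the barrier at B3LYP-D3(BJ)/def2-SVP, 42.1 kcal/mol: inside the allowance.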